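The bonds to make and break come straight off the labels in `C=C[C:2]#[N+:5][O-:8].C/[CH:4]=[N:6]/c1ccc(F)cc1>>C=C[C:2]1=[N:5][O:8][C@H:4](C)[N:6]1c1ccc(F)cc1`. The step drawn here, read from left to right, is a 1,3-dipolar cycloaddition of a nitrile oxide to an imine.

The nitrile oxide, `C=C[C:2]#[N+:5][O-:8]`, carries a vinyl group on C2, and C2 is joined to N5 by a triple bond. N5 bears a formal positive charge and O8, its neighbour, a formal negative charge. The imine, `C/[CH:4]=[N:6]/c1ccc(F)cc1`, has a methyl group and a hydrogen on C4. Its N6 carries a benzene ring with fluorine para to the nitrogen. As drawn, the methyl group and this aryl ring lie on opposite sides of the N6-C4 double bond. Two bonds form, and the drawing shows none that breaks. C2-N6 joins the carbon of the nitrile oxide to the imine nitrogen, and O8-C4 joins its oxygen to the imine carbon. N6-C4 drops to a single bond, and C2-N5 is a double bond in the product, `C=C[C:2]1=[N:5][O:8][C@H:4](C)[N:6]1c1ccc(F)cc1`. There, C2, N5, O8, C4 and N6 make up a five-membered ring with no formal charges. N6 is bonded to three carbons: C2, C4 and the aryl ring carbon. C4 is a stereocentre in the product, drawn as one configuration.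

As its zero a barrier has the separated molecules; the geometries are those optimised in the gas phase, and a solvent model enters by single-point energies on them; all barriers rest on electronic energies from B3LYP-D3(BJ)/def2-SVP. This step's barrier stands at 3.8 kcal/mol in the gas phase and at 5.1 kcal/mol in a conductor-like polarizable continuum model of toluene, and the shift is +1.3 kcal/mol. With 73 steps of this class counted, the shifts centre on a median of +1.1 kcal/mol, with eight of ten inside +0.4 kcal/mol to +1.7 kcal/mol; this step is one of the counted; it lies within that span. Should a further step of the class come up, to get the barrier in the conductor-like model of toluene, add 1.1 kcal/mol to the one in the gas phase, the margin being 0.7 kcal/mol, the span's greatest distance from the median; such a margin leaves the continuum model's own error aside; with 0.7 kcal/mol of margin on 1.1 kcal/mol, eight cases of ten share the sign of the shift, while its size runs from +0.4 kcal/mol to +1.7 kcal/mol. This step's barrier by the rule is 3.8 kcal/mol plus 1.1 kcal/mol, which is 4.9 kcal/mol; computed in the conductor-like model of toluene, the barrier is 5.1 kcal/mol, and that leaves 0.2 kcal/mol, inside the margin; the barrier in the gas phase, left as it is, lies 1.3 kcal/mol from the value computed in the conductor-like model of toluene.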